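The reaction `C[C:5](=[CH2:9])[CH-:7][N+:4](C1OCCO1)=[CH2:2]>>C[C:5]1=[CH:7][N:4](C2OCCO2)[CH2:2][CH2:9]1` calls for one new bond, C2-C9, and the drawing breaks none outright. Three other bonds change their drawn order in the same step: C5-C9 drops to a single bond, N4-C2 drops to a single bond, and C7-C5 rises to a double bond. The left side carries formal charges, plus on N4 and minus on C7, while the right side is neutral. A methyl group stands on C5 and a five-membered ring with two oxygens stands on N4, and both are drawn unchanged on the two sides. C2 and C9 are the two methylene ends of the reactant, so a ring closes between them. The product holds a new five-membered ring with one nitrogen and one carbon-carbon double bond.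

The step drawn here, read from left to right, is a 1,5-electrocyclisation of a C-vinyl azomethine ylide.

What this closure costs has several correct answers, all of them belonging to one and the same saddle point. How high does that saddle point stand in bare electronic energy? Where does it stand once vibrational and thermal terms enter, and what do the treatment of the low modes and the standard state do to the figure?

The setting, unless another is named: electronic energy, ωB97M-V/def2-TZVP//B3LYP-D3(BJ)/def2-SVP, the gas phase, with a barrier measured from the reactant at its lowest located minimum. The climb to the saddle point on the way to the C2-C9 bond comes out as a barrier of 8.7 kcal/mol above the reactant at its lowest located minimum, in electronic energy at ωB97M-V/def2-TZVP//B3LYP-D3(BJ)/def2-SVP in the gas phase. The zero-point term enters next, and the step then has a barrier of 8.4 kcal/mol above the reactant at its lowest located minimum, in electronic energy with zero-point energy at ωB97M-V/def2-TZVP//B3LYP-D3(BJ)/def2-SVP in the gas phase. Passing to the enthalpy, the calculation arrives at a barrier of 7.9 kcal/mol above the reactant at its lowest located minimum, in enthalpy at ωB97M-V/def2-TZVP//B3LYP-D3(BJ)/def2-SVP in the gas phase. The free energy comes next, and the step shows a barrier of 9.6 kcal/mol above the reactant at its lowest located minimum, in free energy (harmonic, 1 atm) at ωB97M-V/def2-TZVP//B3LYP-D3(BJ)/def2-SVP in the gas phase. The treatment of the low modes after Grimme gives a barrier of 9.1 kcal/mol above the reactant at its lowest located minimum, in free energy (low modes after Grimme, 1 atm) at ωB97M-V/def2-TZVP//B3LYP-D3(BJ)/def2-SVP in the gas phase.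

The standard state of a dissolved species is the reference concentration to which its free energy is referred, as a reference pressure serves for a gas. On that footing the harmonic treatment gives a barrier of 9.6 kcal/mol above the reactant at its lowest located minimum, in free energy (harmonic, 1 M) at ωB97M-V/def2-TZVP//B3LYP-D3(BJ)/def2-SVP in the gas phase. With the low modes after Grimme, the same standard state brings a barrier of 9.1 kcal/mol above the reactant at its lowest located minimum, in free energy (low modes after Grimme, 1 M) at ωB97M-V/def2-TZVP//B3LYP-D3(BJ)/def2-SVP in the gas phase. Going from electronic energy to free energy (low modes after Grimme, 1 M) at B3LYP-D3(BJ)/def2-SVP in the gas phase moves the barrier, counted from the reactant at its lowest located minimum, by 0.4 kcal/mol: the two values count as about the same.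

Where does the step lead once the ring has closed? The step has a reaction energy that comes to -43.1 kcal/mol between the minima at the two ends of the path, in electronic energy at B3LYP-D3(BJ)/def2-SVP in the gas phase. The same path shows a reaction energy that comes to -50.5 kcal/mol between the minima at the two ends of the path, in electronic energy at ωB97M-V/def2-TZVP//B3LYP-D3(BJ)/def2-SVP in the gas phase.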